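Drawn as `C[C:5]1=[N:2][C:4](N)=[CH:8]CN1N>>C[C:5]12N(N)C[CH:8]1[C:4](N)=[N:2]2`, the step starts from a six-membered ring that carries a methyl group on C5, an amino group on C4 and one hydrogen on C8. A class here gathers steps in which the same bonds change; in this step a carbon-carbon bond forms, a carbon-nitrogen single bond becomes a double bond, a carbon-carbon double bond becomes a single bond and a carbon-nitrogen double bond becomes a single bond; its fellow members are steps that start from one molecule, from a public data set, recomputed here. The sorting looks at the changing bonds and at which of them share an atom, at nothing beyond in the molecule; the members hold up to 10 non-hydrogen atoms. The ring of the reactant runs from C5 through N2, C4 and C8 to a methylene group and on to a ring nitrogen, which bears an amino group and closes back to C5. C5 and N2 share a double bond, C4 and C8 share another, and N2 carries no hydrogen. C5 and C8 stand across the ring from each other, with N2 and C4 on one side and the ring nitrogen and the methylene group on the other. C5-C8 forms across the ring. C4-C8 drops to a single bond, C4-N2 rises to a double bond and C5-N2 drops to a single bond. The product is a bicycle of two four-membered rings that share the new C5-C8 bond: N2 and C4 complete one, the ring nitrogen and the methylene group the other. C5 now bears four non-hydrogen neighbours: the methyl group, the ring nitrogen, N2 and C8. Counted from the minimum at the reactant end of the path: electronic energies, gas phase, geometries from B3LYP-D3(BJ)/def2-SVP throughout. 58.0 kcal/mol at M06-2X/def2-TZVP, 54.8 kcal/mol at ωB97M-V/def2-TZVP: this step's barrier moves by -3.2 kcal/mol between the two. The 289 steps of its class computed alike show -2.1 kcal/mol in the median for that change, eight of ten between -2.8 kcal/mol and -1.5 kcal/mol: this step lies under the lower end of that span. What carries over to a next step computed alike is the barrier at M06-2X/def2-TZVP plus the class's median, with an allowance of 0.7 kcal/mol, as an estimate of the barrier at ωB97M-V/def2-TZVP: it held in eight of ten or more of these steps. Taken as it is, this step's barrier at M06-2X/def2-TZVP misses the one at ωB97M-V/def2-TZVP by 3.2 kcal/mol; once the median is added the distance is 1.1 kcal/mol (the sum: 55.9 kcal/mol): outside the allowance. This step is itself among the 289 steps counted.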